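Which bonds have to be made and broken in `O=C1CC[N+:9](=[CH2:2])[N-:8]1.CS(=O)(=O)[C:4](C)=[CH2:6]>>CS(=O)(=O)[C@@:4]1(C)[CH2:2][N:9]2CCC(=O)[N:8]2[CH2:6]1`?

C2-C4 forms and N8-C6 forms, while C2-N9 drops to a single bond and C4-C6 drops to a single bond. The step drawn here, read from left to right, is a 1,3-dipolar cycloaddition of an azomethine imine to an alkene. Two molecules stand on the left. One is a five-membered ring made of N8, N9, a carbonyl carbon and two methylene carbons. N8 is bonded to the carbonyl carbon and carries the formal negative charge. N9 carries the formal positive charge and holds C2, a methylene end outside the ring, by a double bond. The other molecule is an alkene: C6 is its methylene end, and C4 bears a methyl group and a methylsulfonyl group. One molecule stands on the right, and it has no formal charges. C2 now links N9 to C4, and C6 links C4 to N8, which closes a new five-membered ring of C2, C4, C6, N8 and N9. This ring and the original one share the nitrogen-nitrogen bond. C4, with its methyl group, its methylsulfonyl group, C2 and C6 around it, is drawn as a stereocentre.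

Only the level of the energy changes: the geometries are those of B3LYP-D3(BJ)/def2-SVP; all energies are electronic energies in the gas phase; reaction energies are differences between the separate, relaxed molecules of the two sides. For this step the calculation gives a reaction energy of -46.1 kcal/mol at B3LYP-D3(BJ)/def2-SVP and of -47.8 kcal/mol at ωB97M-V/def2-TZVP, a shift of -1.7 kcal/mol. For this class (238 counted steps), the median shift is -1.9 kcal/mol, with eight of ten between -2.9 kcal/mol and -0.7 kcal/mol; this step, one of those counted, lies inside that span. As to a further step of the class, its reaction energy at B3LYP-D3(BJ)/def2-SVP less 1.9 kcal/mol stands for the one at ωB97M-V/def2-TZVP; the margin is 1.2 kcal/mol, as far as that span reaches from the median; the margin is on the shift between the two levels alone, not on how accurate either level is. For this step the rule yields -46.1 kcal/mol less 1.9 kcal/mol, that is -48.0 kcal/mol; the calculation at ωB97M-V/def2-TZVP has -47.8 kcal/mol; the difference, 0.2 kcal/mol, is inside the margin.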